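Student: What does the transition state of this step look like, and what does it cost to get there?

Tutor: Let us begin with what the forecaster could see, and what it could not. It had the structures in front of it, the bonds that change, the level and the medium; it had no number of the calculation.

The reaction as drawn is `c1ccc([N+:9](=[CH2:4])[O-:8])cc1.O=C(C(F)(F)F)[CH:2]=[CH2:1]>>O=C(C(F)(F)F)[C@H:2]1[O:8][N:9](c2ccccc2)[CH2:4][CH2:1]1`. As drawn, from left to right, this step is a 1,3-dipolar cycloaddition of a nitrone to an alkene. Partner A is `[CH2:4]=[N+:9]([O-:8])c1ccccc1`, which bears C4, O8 and N9, and partner B is `[CH2:1]=[CH:2]C(=O)C(F)(F)F`, which bears C1 and C2.

Read the labels with me. In partner A, N9 carries the phenyl group and O8 and is double-bonded to C4, a methylene end. In partner B, C1 is the methylene end of the double bond and C2 carries the trifluoroacetyl group. Two bonds form: C4-C1 forms and O8-C2 forms. C4-N9 drops to a single bond, and so does C1-C2. The product holds a five-membered ring with oxygen and nitrogen as neighbours, and the trifluoroacetyl group stays on the ring carbon next to the oxygen.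

Now the forecast. From these structures alone, the forecaster reasoned that the trifluoroacetyl group would polarize the alkene and put the largest coefficient of its acceptor orbital on C1. It mistook the carbon C4 for the nucleophilic end, which in a nitrone is the oxygen, and expected C4 to donate into that orbital. The phenyl group on N9 was thought to strengthen that donation. C4-C1 should then be the main contact between the partners, and O8-C2 should be the longer one at the carbonyl-bearing carbon. The forecaster guessed a length for each of the two contacts. The forecaster argued that the mismatch between the partners would ease the barrier. It concluded that the transition state should be early and still look like the reactants.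

Let us take the geometry of the saddle point first, the two contacts one at a time. The optimised structure has C4-C1 measuring 2.08 Å at the transition state. The forecast of 2.15 Å for C4-C1 proved 0.07 Å too long, which counts as a hit. The same structure has O8-C2 measuring 2.42 Å. The forecast of 2.45 Å for O8-C2 proved 0.03 Å too long, which counts as a hit. To see what these distances stand against, look at the finished ring, which has C4-C1 measuring 1.54 Å at the product end of the path and O8-C2 measuring 1.46 Å.

Now for the cost of reaching that geometry. Energies are given in electronic energy at ωB97M-V/def2-TZVP//B3LYP-D3(BJ)/def2-SVP in the gas phase and a barrier is counted from the complex of the two partners, unless something else is named. For this step the calculation gives an 11.8 kcal/mol barrier at ωB97M-V/def2-TZVP//B3LYP-D3(BJ)/def2-SVP in the gas phase, in electronic energy, above the complex of the two partners. The blind forecast of 13.0 kcal/mol for the barrier in electronic energy above the complex of the two partners at ωB97M-V/def2-TZVP//B3LYP-D3(BJ)/def2-SVP in the gas phase proved 1.2 kcal/mol too high, which counts as a hit. The whole path comes with a reaction energy of -25.1 kcal/mol at ωB97M-V/def2-TZVP//B3LYP-D3(BJ)/def2-SVP in the gas phase, in electronic energy, between the minima at the two ends of the path.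

How much do the two partners have to deform to reach the saddle point? The electronic distortion energy of partner B at B3LYP-D3(BJ)/def2-SVP in the gas phase, 6.6 kcal/mol, is smaller than that of partner A, 8.8 kcal/mol. Between the two deformed partners the calculation finds an electronic interaction energy of -22.4 kcal/mol between the two distorted partners at the transition state at B3LYP-D3(BJ)/def2-SVP in the gas phase.

Next we follow the electrons and the bonds one by one. By bond order is meant the Wiberg bond order in the IAO basis, by charge the IAO charge, at B3LYP-D3(BJ)/def2-SVP. Charge moves between the partners along the way: partner A has given up 0.13 e of charge at the transition state, and partner B has taken up 0.13 e of charge at the transition state. For the oxygen of partner A the path shows a charge of -0.51 e on O8 at the reactant end of the path and then a charge of -0.41 e on O8 at the transition state. For its carbon end the path shows a charge of -0.21 e on C4 at the reactant end of the path and then a charge of -0.18 e on C4 at the transition state.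

Now the bonds themselves. The saddle point shows C4-C1 with a bond order of 0.44 and O8-C2 with a bond order of 0.17. The same saddle point has C4-N9 with a bond order of 1.32 and C1-C2 with a bond order of 1.49. In terms of progress, C4-C1 has made 43% of its change in bond order, and O8-C2 has made 18% of its change in bond order. Along the path O8-C2 lags behind C4-C1, and the path runs in one stage. On average the two forming bonds stand at 31% of their change in bond order at the transition state. As for where the saddle point lies along the path, the blind forecast that the transition state would be early holds: this is an early transition state.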